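Start with what is drawn. The alkene is `C=CC`, labelled `C[CH:1]=[CH2:3]`. C1 carries the methyl group and one hydrogen, while C3 is the methylene end. The other partner is `N=C=N`, labelled `N=[C:8]=[NH:9]`. Its carbon C8 sits between two nitrogens, each with one hydrogen, and N9 is one of them. The product `[H]/N=[C:8]1\[CH2:3][CH:1](C)[NH:9]1` is a four-membered ring with an imine group outside it on C8. To get there, C3-C8 forms and C1-N9 forms. The drawn double bonds C1-C3 and N9-C8 each end up as ring single bonds.

What would one expect from these structures alone? The forecaster reasoned that C8 should be the atom that takes up electrons and that C3 should be the attacking end of the alkene. It reasoned that this pairing would leave a growing positive charge on C1, where the methyl group should steady it. The forecaster concluded that the carbon-carbon bond would be made ahead of the carbon-nitrogen bond. It thought that N9 could reach C1 only once the cumulene had bent, so the ring closure was expected beyond the top of the barrier. The path should then look like two stages over a single barrier. The forecaster judged that the transition state would be central, with one new bond expected to be advanced and the other expected to be only starting. The forecaster also expected the barrier to reflect an alkene without activating groups and a cumulene that it thought weakly polarised.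

Now to the computed path, with two conventions up front. On energies: unless something else is named, an energy here is an electronic energy at B3LYP-D3(BJ)/def2-SVP in the gas phase, and a barrier is counted from the complex of the two partners. On the bonding measures: the charges are IAO charges and the bond orders are of Wiberg's kind, in the IAO basis.

Look at the two gaps that have to close, near the reactant end of the path: at 1% of the stretch of the path in which the bonds change the electronic energy at B3LYP-D3(BJ)/def2-SVP in the gas phase is 22.7 kcal/mol above the complex of the two partners, with C3-C8 at 2.31 Å (bond order 0.09), C1-N9 at 2.57 Å (0.02).

The next place to look at the same two contacts is the top of the profile: at 41% of that stretch the energy is 43.1 kcal/mol, with C3-C8 at 1.79 Å (bond order 0.57), C1-N9 at 2.35 Å (0.21). The reacting atoms form a ring of four atoms there. As for where that summit sits, the blind forecast that the transition state would be central holds: judged by how far the bond changes have come, the transition state is central.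

How do the two new bonds share out the work along the path? The forecast that C3-C8 would change before C1-N9 along the path holds: along the path C3-C8 changes before C1-N9. On the number of stages, the forecast that the path would run in two stages does not hold: along the path the bonds change in one stage.

That leaves the height of the climb. The path's own summit corresponds to a barrier in electronic energy above the complex of the two partners at B3LYP-D3(BJ)/def2-SVP in the gas phase that comes to 43.1 kcal/mol. A single-point energy on the same geometries yields a barrier in electronic energy above the complex of the two partners at ωB97M-V/def2-TZVP//B3LYP-D3(BJ)/def2-SVP in the gas phase that comes to 46.7 kcal/mol. The blind forecast of 36.0 kcal/mol for the barrier in electronic energy above the complex of the two partners at B3LYP-D3(BJ)/def2-SVP in the gas phase lies 7.1 kcal/mol under the calculated value.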